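`CC[C:2]#[N+:5][CH2-:4].C[C:1](C1OCCO1)=[CH2:7]`

The alkene always has C7 as a bare methylene end and C1 as a carbon holding a methyl group and one further group. The second reactant is the same throughout, `[CH2-:4][N+:5]#[C:2]CC`: C2 bears an ethyl group and is triply bonded to N5, which carries a formal positive charge, while C4 is a methylene end with a formal negative charge. With the 1,3-dioxolan-2-yl group the reaction is drawn as `CC[C:2]#[N+:5][CH2-:4].C[C:1](C1OCCO1)=[CH2:7]>>CC[C:2]1=[N:5][CH2:4][CH2:7][C@@:1]1(C)C1OCCO1`. Its product, `CC[C:2]1=[N:5][CH2:4][CH2:7][C@@:1]1(C)C1OCCO1`, contains a five-membered ring with one nitrogen atom. In every member C2-C1 and C4-C7 form, C1-C7 drops to a single bond, C2-N5 drops to a double bond, and C1 ends up bonded to four carbon atoms.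

The members differ only in the group on C1. In the 1,3-dioxolan-2-yl member, `[CH2:7]=[C:1](C)C1OCCO1`, the atom attached to C1 carries two ring oxygens. In the (methoxycarbonyl)methyl member, `[CH2:7]=[C:1](C)CC(=O)OC`, a methylene stands between C1 and the ester group. In the propanoyl member, `[CH2:7]=[C:1](C)C(=O)CC`, the carbonyl carbon sits on C1 itself, and the carbon-oxygen double bond is separated from C1-C7 by one single bond. The propyl member, `[CH2:7]=[C:1](C)CCC`, carries a chain of three carbons, the one group here made of carbon and hydrogen alone. Two members thus have oxygen on the atom attached to C1, one has it a carbon further out, and one has none.

The forecaster reasoned that the second reactant would act as a nucleophile and that anything pulling electron density from the double bond should speed the addition. The forecaster expected the lowest barrier with the propanoyl group because that group alone would be conjugated with the alkene. The forecaster argued that the 1,3-dioxolan-2-yl group should come second because its oxygens would exert an inductive pull on the alkene. The forecaster judged that the ester of the (methoxycarbonyl)methyl group would act only weakly through its methylene and should come third. The forecaster thought that the propyl group would raise the alkene's empty orbital and give the highest barrier.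

For the energies that now enter, the level is ωB97M-V/def2-TZVP//B3LYP-D3(BJ)/def2-SVP in the gas phase, the energies are given in electronic energy and a barrier is counted from the separated molecules, unless something else is named. On the ordering of the four additions, the blind forecast that the barriers would rise in the order the propanoyl member, the 1,3-dioxolan-2-yl member, the (methoxycarbonyl)methyl member and the propyl member holds as far as the calculation tells them apart: in rising order of the barrier in electronic energy above the separated molecules at ωB97M-V/def2-TZVP//B3LYP-D3(BJ)/def2-SVP in the gas phase: the propanoyl member, -0.3 kcal/mol; the 1,3-dioxolan-2-yl member, 4.8 kcal/mol, and the (methoxycarbonyl)methyl member, 5.6 kcal/mol, about the same; the propyl member, 8.5 kcal/mol. In the calculation the series spans a range of 8.8 kcal/mol between the lowest and the highest value of the barrier in electronic energy above the separated molecules at ωB97M-V/def2-TZVP//B3LYP-D3(BJ)/def2-SVP in the gas phase in the series. Beside it stands a range of 9.8 kcal/mol between the lowest and the highest value of the barrier in electronic energy above the separated molecules at B3LYP-D3(BJ)/def2-SVP in the gas phase in the series.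

The energy of the whole addition is the first quantity to place beside these barriers. The calculation arrives at a reaction energy of -78.6 kcal/mol in electronic energy between the separate, relaxed molecules of the two sides at ωB97M-V/def2-TZVP//B3LYP-D3(BJ)/def2-SVP in the gas phase for the 1,3-dioxolan-2-yl member. Next comes a reaction energy of -77.5 kcal/mol in electronic energy between the separate, relaxed molecules of the two sides at ωB97M-V/def2-TZVP//B3LYP-D3(BJ)/def2-SVP in the gas phase for the (methoxycarbonyl)methyl member. The third case has a reaction energy of -76.0 kcal/mol in electronic energy between the separate, relaxed molecules of the two sides at ωB97M-V/def2-TZVP//B3LYP-D3(BJ)/def2-SVP in the gas phase for the propanoyl member. The series also holds a reaction energy of -76.9 kcal/mol in electronic energy between the separate, relaxed molecules of the two sides at ωB97M-V/def2-TZVP//B3LYP-D3(BJ)/def2-SVP in the gas phase for the propyl member. Does the reaction energy go along with the barrier here?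

Among the four members, in two of the three pairs that differ in both, the lower barrier in electronic energy above the separated molecules at ωB97M-V/def2-TZVP//B3LYP-D3(BJ)/def2-SVP in the gas phase goes with the higher reaction energy between the separate, relaxed molecules of the two sides, in the other one with the lower: the two do not go one way together; in two further pairs the barrier differs though the reaction energy does not.

Now the two forming bonds. The optimised saddle points give each pair of distances directly. C4-C7 at the transition state of the 1,3-dioxolan-2-yl member, 2.52 Å, is longer than C2-C1, 2.45 Å, and C2-C1 at the transition state of the (methoxycarbonyl)methyl member, 2.42 Å, is shorter than C4-C7, 2.50 Å. In the two remaining structures, C4-C7 at the transition state of the propanoyl member, 2.49 Å, is shorter than C2-C1, 2.53 Å, and C2-C1 at the transition state of the propyl member, 2.42 Å, is shorter than C4-C7, 2.50 Å.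

Distances alone leave open how far each bond has come, and a measure of that needs a definition. Bond orders are Wiberg bond orders in the IAO basis, at B3LYP-D3(BJ)/def2-SVP. For C2-C1 the calculation supplies a full ordering: in rising order of the share of its change in bond order that C2-C1 has made at the transition state: the propanoyl member, 14%; the 1,3-dioxolan-2-yl member, 21%, and the (methoxycarbonyl)methyl member, 23%, and the propyl member, 23%, about the same. For C4-C7 the values come member by member. C4-C7 has covered 23% of the way to its product bond order at the transition state of the 1,3-dioxolan-2-yl member, and C4-C7 has covered 25% of the way to its product bond order at the transition state of the (methoxycarbonyl)methyl member. C4-C7 has covered 25% of the way to its product bond order at the transition state of the propanoyl member, and C4-C7 has covered 24% of the way to its product bond order at the transition state of the propyl member. Taking the two bonds of one structure at a time, C4-C7 and C2-C1 are about equally far along at the transition state of the 1,3-dioxolan-2-yl member, and C4-C7 and C2-C1 are about equally far along at the transition state of the (methoxycarbonyl)methyl member. Likewise, C4-C7 and C2-C1 are about equally far along at the transition state of the propyl member. The transition state is early in all four members.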